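For `C[C:7]#[N+:2][N-:3][C:4](c1cccc(C(F)(F)F)c1)=[O:5]>>C[c:7]1[n:2][n:3][c:4](-c2cccc(C(F)(F)F)c2)[o:5]1`, how high is the barrier to joining O5 to C7, and where on the path does the transition state lie?

The step drawn here, read from left to right, is a ring closure of an N-acyl nitrile imine to a 1,3,4-oxadiazole.

Read the reactant from one end of the chain. C7 carries a methyl group and is triple-bonded to N2, which bears a formal positive charge. N2 is bonded to N3, which bears a formal negative charge. N3 is bonded to C4, the carbonyl carbon, and C4 also carries O5 and the benzene ring with its trifluoromethyl group. The chain C7, N2, N3, C4, O5 has five atoms, so linking its two ends closes a five-membered ring. C7-O5 forms, and it is the one new bond in the drawing. The rest is a reshuffling of bonds within the chain: C7-N2 goes from triple to double, N3-C4 rises to a double bond, and C4-O5 drops to a single bond.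

Three questions stay open. How long is the forming bond at the transition state? How far has each of these bonds moved there? Does charge shift on the two atoms being joined?

The optimised structure has a C7-O5 distance of 2.31 Å at the transition state, against a C7-O5 distance of 1.36 Å at the product end of the path. As for the changes in bonding, by bond order is meant the Wiberg bond order in the IAO basis, by charge the IAO charge, at B3LYP-D3(BJ)/def2-SVP. The forming bond appears as C7-O5 with a bond order of 0.21 at the transition state, and C7-O5 has made 16% of its change in bond order. Among the bonds of the chain, the calculation has C7-N2 with a bond order of 2.27, N3-C4 with a bond order of 1.23 and C4-O5 with a bond order of 1.59. The transition state is early, and the path has a single stage.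

On the carbon end of the closure stand C7 with a charge of 0.11 e at the reactant end of the path and C7 with a charge of 0.20 e at the transition state. On the oxygen end the pair is O5 with a charge of -0.49 e at the reactant end of the path and O5 with a charge of -0.47 e at the transition state.

Now the energies: what follows is electronic energy with zero-point energy at ωB97M-V/def2-TZVP on geometries from B3LYP-D3(BJ)/def2-SVP in the gas phase wherever nothing else is named, with each barrier counted from the reactant at its lowest located minimum. The climb to the transition state comes out as a 4.7 kcal/mol barrier in electronic energy with zero-point energy above the reactant at its lowest located minimum at ωB97M-V/def2-TZVP//B3LYP-D3(BJ)/def2-SVP in the gas phase. Where does the step end? The ring closure comes with a reaction energy in electronic energy with zero-point energy between the separate, relaxed molecules of the two sides at ωB97M-V/def2-TZVP//B3LYP-D3(BJ)/def2-SVP in the gas phase that comes to -37.5 kcal/mol.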